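Start with what the drawing shows: `C[C:5](=[O:9])[C@@H:6](c1ccco1)[SiH:3](C)C`. C5 is a ketone carbon, double-bonded to O9 and carrying a methyl group. Its neighbour C6 carries a hydrogen, a furan ring and a dimethylsilyl group, attached through Si3. Si3 and O9 are linked through C6 and C5. The same ketone can be drawn with the opposite hand at C6, as `CC(=O)[C@H](c1ccco1)[SiH](C)C`.

Both forms undergo the same bond changes. Si3-O9 forms and Si3-C6 breaks, while C6-C5 gains double-bond character and C5-O9 drops to a single bond. One path runs `C[C:5](=[O:9])[C@@H:6](c1ccco1)[SiH:3](C)C>>C/[C:5]([O:9][SiH:3](C)C)=[CH:6]\c1ccco1` and gives the E-alkene. The other runs `C[C:5](=[O:9])[C@H:6](c1ccco1)[SiH:3](C)C>>C/[C:5]([O:9][SiH:3](C)C)=[CH:6]/c1ccco1` and gives the Z-alkene. The two drawn reactants are mirror images, but the hand is arbitrary: either enantiomer can take either path. In the drawn E-alkene, the furan ring stands on the same side of the C6-C5 double bond as the methyl group. In the drawn Z-alkene, it stands on the same side as O9.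

The forecaster reasoned that the two mirror-image reactants would match in energy and that the transition states alone would tell the paths apart. It reasoned that the Z-alkene path would bring the furan ring next to O9 and the silicon with its two methyl groups. It thought that a methyl group would be a smaller neighbour than an oxygen receiving the silyl group. The forecaster expected that the E-alkene path would have the lower barrier. It guessed a size for the gap as well.

What follows is electronic energy at ωB97M-V/def2-TZVP on geometries from B3LYP-D3(BJ)/def2-SVP in the gas phase wherever nothing else is named, with each barrier counted from the reactant at its lowest located minimum. The blind forecast that the E-alkene path would have the lower barrier holds: the barrier in electronic energy above the reactant at its lowest located minimum at ωB97M-V/def2-TZVP//B3LYP-D3(BJ)/def2-SVP in the gas phase on the Z-alkene path, 30.5 kcal/mol, is higher than that on the E-alkene path, 27.0 kcal/mol. The blind forecast of 1.5 kcal/mol for the gap by which the E-alkene path would lie below the other, both barriers taken in electronic energy above the reactant at its lowest located minimum at ωB97M-V/def2-TZVP//B3LYP-D3(BJ)/def2-SVP in the gas phase, came out 2.0 kcal/mol too small, which counts as a hit.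

Now for the two bonds at silicon, path by path. On the way to the Z-alkene, the optimised structure has lengths of 2.04 Å for Si3-O9 and 2.30 Å for Si3-C6 at the Z-alkene transition state. On the way to the E-alkene, the calculation has lengths of 1.98 Å for Si3-O9 and 2.29 Å for Si3-C6 at the E-alkene transition state. As for the position along the path, the transition state is central in both paths.

Setting the two paths against each other, the E-alkene path is favoured over the Z-alkene path, of the paths computed. The barrier in electronic energy above the reactant at its lowest located minimum at ωB97M-V/def2-TZVP//B3LYP-D3(BJ)/def2-SVP in the gas phase of the E-alkene path lies 3.5 kcal/mol below that of the Z-alkene path.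

What sets the two transition states apart? By bond order is meant the Wiberg bond order in the IAO basis, at B3LYP-D3(BJ)/def2-SVP. Start with the bond that breaks: the two paths are about the same in the Si3-C6 distance and the share of its change in bond order that Si3-C6 has made, all at the transition state. The bond that forms comes next: Si3-O9 at the E-alkene transition state, 1.98 Å, is shorter than that bond at the Z-alkene transition state, 2.04 Å. In bond order, the share of its change in bond order that Si3-O9 has made at the E-alkene transition state, 52%, is larger than that at the Z-alkene transition state, 44%. Taking the two bonds at silicon on the one path, at the E-alkene transition state, Si3-C6 and Si3-O9 are about equally far along.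

On the product side, the reaction energy in electronic energy between the separate, relaxed molecules of the two sides at ωB97M-V/def2-TZVP//B3LYP-D3(BJ)/def2-SVP in the gas phase on the Z-alkene path, -12.9 kcal/mol, is lower than that on the E-alkene path, -11.0 kcal/mol. For comparison, the barrier in electronic energy above the reactant at its lowest located minimum at B3LYP-D3(BJ)/def2-SVP in the gas phase on the E-alkene path, 29.3 kcal/mol, is lower than that on the Z-alkene path, 33.6 kcal/mol.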